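I read the drawing: `COc1ccc(-c2nc3ccccc3[nH]2)[c:3]c1N(C[CH:9]=[CH2:7])C(=O)c1cccs1>>COc1ccc(-c2nc3ccccc3[nH]2)[c:3]2c1N(C(=O)c1cccs1)C[C@@H:9]2[CH2:7]`. C3 is a ring carbon with an open valence and no hydrogen. One neighbour of C3 carries the benzimidazole group. The other neighbour carries a nitrogen. That nitrogen holds the thiophene-carbonyl group and the allyl chain. The methoxy group sits on the next ring carbon along. In the chain, a methylene group links the nitrogen to C9, and C9 is double-bonded to the terminal carbon C7.

As drawn, the step is an attack of an aryl radical on an allyl group that closes a five-membered ring.

I list the changes. C9-C3 forms. C7-C9 drops to a single bond. On the right of the drawing, C7 is a methylene end with the open valence. Nothing is drawn as breaking.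

Two questions now. How long is the forming bond at the saddle point? How much has the bond between C7 and C9 changed there? The calculation gives C9-C3 of length 2.26 Å in the transition state, with C7-C9 of length 1.35 Å at the transition state. For comparison I write down C7-C9 at 1.33 Å at the reactant end of the path. The product shows a C9-C3 length of 1.53 Å at the product end and C7-C9 at 1.48 Å in the path's last minimum.

Now the energy. How high is the climb? I fix the setting: the zero is the path's first minimum, with gas-phase electronic energy. The coordinates and energies were computed with OrbMol v2, a neural network potential. The climb comes out as a 4.2 kcal/mol barrier. The path was traced from a single initial conformer.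

And the balance of the whole step? I write down a -28.6 kcal/mol reaction energy, between the path's two minima. The potential aims to copy ωB97M-V/def2-TZVPD.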